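Student: When these two molecules meet, do the two new bonds grow together, or does one run ahead of the other?

Tutor: How far has each new bond come at the top of the climb, and how high is that top? Begin with the drawing: `Cl[C:5]1=[CH:1]C[CH:3]=[CH:4]1.Clc1ccccc1[CH:7]=[O:9]>>Clc1ccccc1[C@H:7]1[C@@H:3]2C[C@@H:1]([C:5](Cl)=[CH:4]2)[O:9]1`. As drawn, from left to right, this step is a hetero-Diels-Alder reaction of a diene with a heterodienophile. Partner A is `Cl[C:5]1=[CH:1]C[CH:3]=[CH:4]1`, which bears C1, C3, C4 and C5, and partner B is `[O:9]=[CH:7]c1ccccc1Cl`, which bears C7 and O9.

Read partner A around its five-membered ring. C5 carries the chlorine and is double-bonded to C1, C3 is double-bonded to C4, and a methylene group links C1 to C3. In partner B, C7 is double-bonded to O9 and bears a benzene ring with a chlorine on the carbon next to the point of attachment.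

Two bonds form, C3-C7 and C1-O9. C7-O9 drops to a single bond, as do C3-C4 and C5-C1, while C4-C5 rises to a double bond. The chlorine stands beside C1, one reacting end, and the other reacting end, C3, has none beside it. How do the two new bonds compare at the saddle point?

At the transition state the reacting atoms form a ring of six atoms, and the shape is endo. The optimised structure has 2.04 Å for C3-C7 and 1.94 Å for C1-O9 at the transition state. The product end has C3-C7 measuring 1.58 Å at the product end of the path and C1-O9 measuring 1.45 Å.

How far has each bond travelled? Bond orders are Wiberg bond orders in the IAO basis and charges are IAO charges, at B3LYP-D3(BJ)/def2-SVP. In the calculation, C3-C7 stands at 51% of its change in bond order at the transition state, and C1-O9 stands at 46% of its change in bond order. At the transition state, C3-C7 and C1-O9 are about equally far along, and this is a central transition state. Over the whole path, along the path C3-C7 and C1-O9 change together, and the path runs in one stage.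

Which partner gives electrons? Partner A has given up 0.25 e of charge at the transition state, and partner B has taken up 0.25 e of charge at the transition state.

Now for the height of the climb. Energies are given in electronic energy at ωB97M-V/def2-TZVP//B3LYP-D3(BJ)/def2-SVP in the gas phase and a barrier is counted from the separated molecules, unless something else is named. The calculation gives a barrier that comes to 18.4 kcal/mol in electronic energy above the separated molecules at ωB97M-V/def2-TZVP//B3LYP-D3(BJ)/def2-SVP in the gas phase.

What does it cost to bend each partner into shape, and what comes back once they interact? The 24.6 kcal/mol of electronic energy to distort partner A, the 13.8 kcal/mol of electronic energy to distort partner B and the electronic interaction energy of -23.6 kcal/mol between them add up to the barrier of 14.8 kcal/mol in electronic energy above the separated molecules at B3LYP-D3(BJ)/def2-SVP in the gas phase.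

Where does the step end? It ends with a reaction energy of -12.9 kcal/mol in electronic energy between the separate, relaxed molecules of the two sides at ωB97M-V/def2-TZVP//B3LYP-D3(BJ)/def2-SVP in the gas phase.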